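How does this step run, from the structures to its barrier: `CC(=O)[C:1]#[N+:2][S-:5].C[N:8]=[CH2:9]>>CC(=O)[C:1]1=[N:2][S:5][CH2:9][N:8]1C`?

Start with the frontier orbitals, and name the molecules for that: partner A is `CC(=O)[C:1]#[N+:2][S-:5]`, which bears C1, N2 and S5, and partner B is `[CH2:9]=[N:8]C`, which bears N8 and C9. The calculation places the HOMO of partner A at -6.5 eV at B3LYP-D3(BJ)/def2-SVP and the LUMO of partner A at -2.7 eV at B3LYP-D3(BJ)/def2-SVP. Partner B has the HOMO of partner B at -6.9 eV at B3LYP-D3(BJ)/def2-SVP and the LUMO of partner B at -0.3 eV at B3LYP-D3(BJ)/def2-SVP. Which filled orbital lies closer to which empty one? The gap from the HOMO of partner A to the LUMO of partner B at B3LYP-D3(BJ)/def2-SVP, 6.3 eV, is larger than the gap from the HOMO of partner B to the LUMO of partner A at B3LYP-D3(BJ)/def2-SVP, 4.2 eV.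

The step drawn here, read from left to right, is a 1,3-dipolar cycloaddition of a nitrile sulfide to an imine.

Now read the structures. C1 carries an acetyl group and is triply bonded to N2, and N2 carries S5, with a formal positive charge on N2 and a formal negative charge on S5. In partner B, N8 carries a methyl group and is double bonded to C9. Two bonds form, C1-N8 and S5-C9, and a five-membered ring closes. As drawn, C1-N2 goes from a triple to a double bond, and N8-C9 drops to a single bond. That leaves three questions: how far has each new bond come at the transition state, which partner gives up electrons, and what does it cost to bend each partner into shape?

The saddle point shows lengths of 2.06 Å for C1-N8 and 2.85 Å for S5-C9 at the transition state. Next to them stand C1-N8 at 1.38 Å at the product end of the path and S5-C9 at 1.85 Å. To follow the bonds through their orders, note that bond orders are Wiberg bond orders in the IAO basis and charges are IAO charges, at B3LYP-D3(BJ)/def2-SVP. In the optimised structure, C1-N8 has made 27% of its change in bond order at the transition state, and S5-C9 has made 19% of its change in bond order. On average the two forming bonds stand at 23% of their change in bond order. The transition state is early.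

And the electrons? Partner B has given up 0.08 e of charge at the transition state, and partner A has taken up 0.08 e of charge at the transition state.

Now for the energies: here the level is ωB97M-V/def2-TZVP//B3LYP-D3(BJ)/def2-SVP in the gas phase, energies are told in electronic energy and a barrier is measured from the complex of the two partners, save where something else is named. What does the bending cost? The electronic distortion energy of partner B at B3LYP-D3(BJ)/def2-SVP in the gas phase, 0.7 kcal/mol, is smaller than that of partner A, 12.9 kcal/mol. Once bent, the partners meet with an electronic interaction energy of -15.9 kcal/mol between the two distorted partners at the transition state at B3LYP-D3(BJ)/def2-SVP in the gas phase.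

How high is the climb from the complex? The computed answer is a 9.1 kcal/mol barrier at ωB97M-V/def2-TZVP//B3LYP-D3(BJ)/def2-SVP in the gas phase, in electronic energy, above the complex of the two partners. The step ends with a -46.1 kcal/mol reaction energy at ωB97M-V/def2-TZVP//B3LYP-D3(BJ)/def2-SVP in the gas phase, in electronic energy, between the minima at the two ends of the path.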